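Look at what sits on the reacting atoms in `Br[C:2]([CH:8]=[CH2:7])=[CH2:4].c1cncc(C[CH:6]=[O:5])c1>>Br[C:2]1=[CH:8][CH2:7][O:5][C@H:6](Cc2cccnc2)[CH2:4]1`. Bromine sits on C2, which stands next to the methylene end C4 and to C8, and C8 carries the methylene end C7. In the other molecule the aldehyde carbon C6 bears O5 and a methylene that links it to a pyridine ring. What must change? C4-C6 forms and C7-O5 forms. C6-O5 drops to a single bond, C4-C2 drops to a single bond, C8-C7 drops to a single bond, and C2-C8 rises to a double bond. The product holds a ring of six atoms, with the bromine still on C2.

As drawn, from left to right, this step is a hetero-Diels-Alder reaction of a diene with a heterodienophile.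

What could be judged from this alone? The forecaster reasoned that the aldehyde carried neither a metal nor an electron-withdrawing group at its carbonyl. It thought that so plain a partner would react sluggishly. The forecaster expected the step to run downhill. It reasoned that the loss of the strong carbonyl pi bond would leave less of a gain than an all-carbon closure.

How high is the climb, and measured how? What follows is electronic energy at ωB97M-V/def2-TZVP on geometries from B3LYP-D3(BJ)/def2-SVP in the gas phase, with each barrier counted from the separated molecules, wherever nothing else is named. The exo saddle point stands at a barrier that comes to 23.2 kcal/mol in electronic energy above the separated molecules at ωB97M-V/def2-TZVP//B3LYP-D3(BJ)/def2-SVP in the gas phase. The blind forecast of 30.0 kcal/mol for the barrier in electronic energy above the separated molecules at ωB97M-V/def2-TZVP//B3LYP-D3(BJ)/def2-SVP in the gas phase turned out 6.8 kcal/mol too high.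

Is that bare figure the one to trust? Each further kind of energy has to be checked in turn. The next entry is a barrier that comes to 25.4 kcal/mol in electronic energy with zero-point energy above the separated molecules at ωB97M-V/def2-TZVP//B3LYP-D3(BJ)/def2-SVP in the gas phase. Then comes a barrier that comes to 24.5 kcal/mol in enthalpy above the separated molecules at ωB97M-V/def2-TZVP//B3LYP-D3(BJ)/def2-SVP in the gas phase.

The free energy of activation is the free-energy difference between the saddle point and its starting point, the quantity that enters a rate through transition-state theory. Here the calculation finds a barrier that comes to 38.9 kcal/mol in free energy (harmonic, 1 atm) above the separated molecules at ωB97M-V/def2-TZVP//B3LYP-D3(BJ)/def2-SVP in the gas phase. Does the handling of the low modes matter? That treatment brings a barrier that comes to 39.9 kcal/mol in free energy (low modes after Grimme, 1 atm) above the separated molecules at ωB97M-V/def2-TZVP//B3LYP-D3(BJ)/def2-SVP in the gas phase. And the standard state? Its change yields a barrier that comes to 37.0 kcal/mol in free energy (harmonic, 1 M) above the separated molecules at ωB97M-V/def2-TZVP//B3LYP-D3(BJ)/def2-SVP in the gas phase, and with the low modes treated as before, a barrier that comes to 38.0 kcal/mol in free energy (low modes after Grimme, 1 M) above the separated molecules at ωB97M-V/def2-TZVP//B3LYP-D3(BJ)/def2-SVP in the gas phase.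

From where should the count start? The two partners also form a complex, and from that zero the saddle point has a barrier that comes to 27.9 kcal/mol in electronic energy above the complex of the two partners at ωB97M-V/def2-TZVP//B3LYP-D3(BJ)/def2-SVP in the gas phase. The same zero carries a barrier that comes to 32.8 kcal/mol in free energy (harmonic, 1 atm) above the complex of the two partners at ωB97M-V/def2-TZVP//B3LYP-D3(BJ)/def2-SVP in the gas phase. How far apart do the two zeros lie? Counted from the complex of the two partners the barrier in electronic energy at B3LYP-D3(BJ)/def2-SVP in the gas phase is 6.3 kcal/mol higher than counted from the separated molecules. Keep basis-set superposition in mind: with a double-zeta basis, partners that sit close use each other's basis functions, so the complex and the saddle point both come out a few kcal/mol too low relative to the separated molecules.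

Where does the step lead? The path shows a -25.5 kcal/mol reaction energy in electronic energy between the minima at the two ends of the path at ωB97M-V/def2-TZVP//B3LYP-D3(BJ)/def2-SVP in the gas phase. The geometry level gives a -23.8 kcal/mol reaction energy in electronic energy between the minima at the two ends of the path at B3LYP-D3(BJ)/def2-SVP in the gas phase. The step has a -30.2 kcal/mol reaction energy in electronic energy between the separate, relaxed molecules of the two sides at ωB97M-V/def2-TZVP//B3LYP-D3(BJ)/def2-SVP in the gas phase. The blind forecast of -17.0 kcal/mol for the reaction energy in electronic energy between the separate, relaxed molecules of the two sides at ωB97M-V/def2-TZVP//B3LYP-D3(BJ)/def2-SVP in the gas phase turned out 13.2 kcal/mol too high.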